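I begin with the drawn structures. The dipole `C/[N:9]=[N+:2](\C)[N-:1]C(=O)CC#N` carries a methyl group on N9, a methyl group on N2 and an acyl group with a cyano end on N1. The alkyne is `[CH:4]#[C:6]C` in one member and `[CH:4]#[C:6]CC#N` in the other. C4 is the terminal carbon and bears hydrogen. C6 bears the group that varies: methyl or cyanomethyl. Two bonds form, N9-C4 and N1-C6, and a ring of five atoms closes. The change sits on C6, an atom that gains a bond. The cyano group stands one saturated carbon away from C6.

What should that do? The forecaster reasoned that the cyano group would work only inductively through the saturated carbon. It expected this dipole to react faster with an alkyne made electron-poor. That pull should be small at this distance. The forecaster expected the cyanomethyl alkyne to have the slightly lower barrier, by a small gap.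

What follows is electronic energy at ωB97M-V/def2-TZVP on geometries from B3LYP-D3(BJ)/def2-SVP in the gas phase wherever nothing else is named, with each barrier counted from the separated molecules. The blind forecast that the cyanomethyl member would have the lower barrier holds: the barrier in electronic energy above the separated molecules at ωB97M-V/def2-TZVP//B3LYP-D3(BJ)/def2-SVP in the gas phase for the methyl member, 12.1 kcal/mol, is higher than that for the cyanomethyl member, 8.2 kcal/mol. On the size of the effect, the blind forecast of 1.2 kcal/mol for the gap by which the cyanomethyl member would lie below the other, both barriers taken in electronic energy above the separated molecules at ωB97M-V/def2-TZVP//B3LYP-D3(BJ)/def2-SVP in the gas phase, came out 2.7 kcal/mol too small. I pin down what the one change does. The barrier in electronic energy above the separated molecules at ωB97M-V/def2-TZVP//B3LYP-D3(BJ)/def2-SVP in the gas phase of the cyanomethyl member lies 3.9 kcal/mol below that of the methyl member.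

Now I look at each transition state. The group stands on C6. The bond to ask about is N1-C6. N1-C6 at the transition state of the cyanomethyl member, 2.19 Å, is shorter than that bond at the transition state of the methyl member, 2.26 Å. I turn to the other forming bond and read each member on its own. N9-C4 at the transition state of the methyl member, 2.05 Å, is shorter than N1-C6, 2.26 Å. N9-C4 at the transition state of the cyanomethyl member, 2.06 Å, is shorter than N1-C6, 2.19 Å.

The bond orders are of Wiberg's kind, in the IAO basis, at B3LYP-D3(BJ)/def2-SVP. With that settled, I ask how far the bonds have come. The two members are about the same in the N9-C4 distance, the share of its change in bond order that N9-C4 has made and the share of its change in bond order that N1-C6 has made, all at the transition state. I place the saddle point on the path. The transition state is early in both members.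

Now the end of the step. The ring closes to `CC1=CN(C)N(C)N1C(=O)CC#N` for methyl and `CN1C=C(CC#N)N(C(=O)CC#N)N1C` for cyanomethyl. The reaction energy in electronic energy between the separate, relaxed molecules of the two sides at ωB97M-V/def2-TZVP//B3LYP-D3(BJ)/def2-SVP in the gas phase for the methyl member, -60.6 kcal/mol, is higher than that for the cyanomethyl member, -64.3 kcal/mol.

One question is left. Does the N1-C6 distance at the transition state go along with the barrier in this pair?

In this pair the lower barrier in electronic energy above the separated molecules at ωB97M-V/def2-TZVP//B3LYP-D3(BJ)/def2-SVP in the gas phase goes with the shorter N1-C6 distance at the transition state.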